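Which bonds have to be made and broken in the step `COC(=O)[N-:6][N+:2](C)=[CH2:1].C[C:4](C)=[CH2:5]>>COC(=O)[N:6]1[N:2](C)[CH2:1][C:4](C)(C)[CH2:5]1`, and what sits at its reacting atoms? The step drawn here, read from left to right, is a 1,3-dipolar cycloaddition of an azomethine imine to an alkene. C1-C4 forms and N6-C5 forms, two new bonds, each joining an atom of one reactant to an atom of the other. C1-N2 drops to a single bond and C4-C5 drops to a single bond; these two double bonds are what is gone on the product side, and no pair of atoms comes apart. The azomethine imine `[CH2:1]=[N+:2](C)[N-:6]C(=O)OC` is neutral overall: N2 carries a formal positive charge, a methyl group and the double bond to the methylene carbon C1, and N6 carries a formal negative charge and a methoxycarbonyl group. That group is attached to N6 through its carbonyl carbon, which also bears the methoxy oxygen. The alkene `[CH2:5]=[C:4](C)C` is isobutene: C4 carries two methyl groups and C5, its methylene end, two hydrogens. The product `COC(=O)[N:6]1[CH2:5][C:4](C)(C)[CH2:1][N:2]1C` is a pyrazolidine, a saturated ring of five atoms with two adjacent nitrogens and no formal charge. In that ring C1 and C5 are methylene carbons, each joined to a nitrogen, with C4 between them. One set of geometries, optimised at B3LYP-D3(BJ)/def2-SVP, serves both levels; a reaction energy is the difference between the separate, relaxed molecules of the two sides; the comparison is of electronic energies in the gas phase. For this step the calculation gives a reaction energy of -43.5 kcal/mol at M06-2X/def2-TZVP and of -46.1 kcal/mol at ωB97M-V/def2-TZVP; the shift is -2.6 kcal/mol. Among the 238 steps counted for this class, the median shift is -2.9 kcal/mol and eight of ten fall between -3.4 kcal/mol and -2.3 kcal/mol; this step is among those counted and lies inside that span. Given a further step of the class, the class's rule gives that step's reaction energy at ωB97M-V/def2-TZVP as the one at M06-2X/def2-TZVP less 2.9 kcal/mol, allowing 0.6 kcal/mol (how far that span reaches from its median); it is the shift's spread that the margin measures: how near either level comes to the true value is another matter. This step by the rule: -43.5 kcal/mol less 2.9 kcal/mol comes to -46.4 kcal/mol; the value computed at ωB97M-V/def2-TZVP is -46.1 kcal/mol, 0.3 kcal/mol away, inside the margin.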